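The forecaster could see two drawn reactants, `C=C` and `O=CO`, the product `CCC(=O)O`, and the list of bonds that change. It saw no energy, no length and no bond order from the calculation. The whole step reads `[CH2:8]=[CH2:3].O=[CH:2]O>>O=[C:2](O)[CH2:3][CH3:8]`. Read off the drawings, C8-H2 forms, C3-C2 forms and C2-H2 breaks, while C3-C8 drops to a single bond. The reacting atoms C2, H2, C8 and C3 make a ring of four atoms at the saddle point.

The forecaster reasoned that a four-centre addition of a single bond to a double bond has unfavourable orbital symmetry. It reasoned that no metal, no radical character and no strong polarisation would relieve this, so the barrier should be very high. The forecaster thought the formyl hydrogen should be held more weakly than one on an alkane. It thought the oxygen atoms next to the carboxyl carbon could steady some acyl-like character there, and that this should take something off the barrier. On geometry, the forecaster pictured the breaking bond to hydrogen as markedly stretched. It expected the new carbon-carbon contact to be long still, only partly developed. The forecaster judged that neither side would dominate, so it expected a central transition state.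

The energies are electronic energies at B3LYP-D3/TZVP in the gas phase, each side as the set optimised it, each molecule on its own: the energies and the saddle point come from the RGD1 data set, which assigned the saddle point to this reaction with a trained classifier and reports no path followed from it at a DFT level. Ours are the bond orders (Wiberg, IAO basis) and the IAO charges, at B3LYP-D3(BJ)/def2-SVP on the set's geometries.

A bench chemist's eye goes to the carbon-carbon bond that builds the chain. The optimised saddle point has C3-C2 measuring 1.78 Å at the transition state. On that distance, the forecast of 2.05 Å for C3-C2 is 0.27 Å longer than the calculated value. Next is the bond that gives up the hydrogen, and the same structure shows C2-H2 measuring 1.23 Å. The forecast of 1.50 Å for C2-H2 is 0.27 Å longer than the calculated value. The fourth side of the ring is the contact between the hydrogen and its new carbon, with C8-H2 measuring 1.59 Å.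

The bond orders tell how much each bond has changed in that one picture. In the carbon-carbon bond, C3-C2 has made 63% of its change in bond order. For the two bonds to hydrogen: C2-H2 has made 34% of its change in bond order, and C8-H2 has made 26% of its change in bond order. The former double bond appears as C3-C8 with a bond order of 1.21. Over the ring, on average the three forming and breaking bonds stand at 41% of their change in bond order. Where the saddle point stands between the two sides is the next question: the blind forecast that the transition state would be central holds: the transition state is central.

Now the energies. The addition comes with a reaction energy of -35.8 kcal/mol. The way back, splitting the acid into its two parts, meets a reverse barrier of 106.5 kcal/mol above the product. In the forward direction the calculation finds a barrier of 70.7 kcal/mol above the separate reactants. As to the height of that climb, the blind forecast of 78.0 kcal/mol for the barrier lies 7.3 kcal/mol over the calculated value.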